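`C[C:9](=[C:7]=O)[CH:2]=[C:4](C)C`

Straight off the drawing: C9 carries a methyl group, C2 carries one hydrogen, C4 carries two methyl groups, and C7 carries the oxygen. Written out with labels, the step is `C[C:9](=[C:7]=O)[CH:2]=[C:4](C)C>>C[C:9]12[C:7](=O)[CH:2]1[C:4]2(C)C`.

Two carbon-carbon bonds form and two carbon-carbon double bonds become single bonds: this pattern the step shares with the other members of its class, steps that start from one molecule, all from a public data set, all recomputed at one level. The class takes in which changing bonds share an atom and leaves out all else in a structure; in size the members go up to 9 non-hydrogen atoms.

The reactant is one open-chain molecule, a ketene with an alkenyl group on C9. Its carbon chain runs C4, C2, C9, C7, with the oxygen at the C7 end. C4-C2 and C9-C7 are the two carbon-carbon double bonds of that chain, and a single bond joins C2 to C9. C7 is the middle carbon of the ketene unit, double-bonded to both C9 and the oxygen. C9-C4 forms between the methyl-bearing ketene carbon and the dimethyl end of the alkene. C2-C7 forms between the hydrogen-bearing alkene carbon and the carbon that holds the oxygen. C9-C7 drops to a single bond, and C4-C2 drops to a single bond. The product is a bicyclic ketone: two three-membered rings, one of C9, C7 and C2 and the other of C9, C4 and C2, share the C9-C2 bond. C9 now bears its methyl group and three ring carbons, C2 its hydrogen and three ring carbons, C4 its two methyl groups and two ring carbons, and C7 its carbonyl oxygen and two ring carbons.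

Measured from the minimum at the reactant end of the path, the two barriers share one level, B3LYP-D3(BJ)/def2-SVP in the gas phase, which also gave geometries and harmonic frequencies; in this class one molecule passes through the saddle point. To the electronic barrier is added the change in zero-point energy, the energy that a molecule's vibrations keep even at absolute zero. The electronic barrier of this step, 58.1 kcal/mol, becomes 56.3 kcal/mol with zero-point energy: the correction amounts to -1.8 kcal/mol. 45 steps of the class are counted: their median correction is -1.7 kcal/mol, and four of five run from -2.5 kcal/mol to -0.2 kcal/mol; this step's correction lies inside that range. The rule to carry over: electronic barrier less 1.7 kcal/mol gives the barrier with zero-point energy, within 1.5 kcal/mol for at least four in five counted steps. On this step the rule predicts 56.4 kcal/mol, the calculation finds 56.3 kcal/mol, 0.1 kcal/mol away, inside the margin.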